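`Fc1c(F)c(F)c([N:2]=[N+:7]=[N-:9])c(F)c1F.C/[CH:6]=[CH:1]\[N+](=O)[O-]`

The group on C1 is the one change: a nitro group in `C/C=C\[N+](=O)[O-]`, a formyl group in `C/C=C\C=O`. Each alkene meets the azide `[N-]=[N+]=Nc1c(F)c(F)c(F)c(F)c1F`. The nitro member runs as `Fc1c(F)c(F)c([N:2]=[N+:7]=[N-:9])c(F)c1F.C/[CH:6]=[CH:1]\[N+](=O)[O-]>>C[C@H:6]1[N:2](c2c(F)c(F)c(F)c(F)c2F)[N:7]=[N:9][C@H:1]1[N+](=O)[O-]`, and the formyl member as `Fc1c(F)c(F)c([N:2]=[N+:7]=[N-:9])c(F)c1F.C/[CH:6]=[CH:1]\C=O>>C[C@H:6]1[N:2](c2c(F)c(F)c(F)c(F)c2F)[N:7]=[N:9][C@H:1]1C=O`.

In both, N2-C6 forms and N9-C1 forms, C6-C1 and N2-N7 each drop to a single bond, and each product holds a ring of five atoms. The changed group sits on C1, an atom that gains a bond, and the methyl group sits on C6, the atom at the other end of the old double bond. What does the change do to the barrier? How far has each new bond come at the transition state? What happens to the charge on C1?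

The barrier comes up for settling here. Unless the sentence names something else, read every energy as electronic energy at ωB97M-V/def2-TZVP on geometries from B3LYP-D3(BJ)/def2-SVP in the gas phase and every barrier as measured from the separated molecules. Going from the formyl member to the nitro member raises the barrier in electronic energy above the separated molecules at ωB97M-V/def2-TZVP//B3LYP-D3(BJ)/def2-SVP in the gas phase by 1.5 kcal/mol, from 14.6 kcal/mol to 16.1 kcal/mol.

Now the two transition states. Bond orders are Wiberg bond orders in the IAO basis and charges are IAO charges, at B3LYP-D3(BJ)/def2-SVP. The group stands on C1. The bond to ask about is N9-C1, and then N2-C6. How far has each of them come in the two members? The two members are about the same in the share of its change in bond order that N2-C6 has made, the share of its change in bond order that N9-C1 has made, the charge on N2 and the charge on N9, all at the transition state.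

How do the two new bonds stand against each other inside each member? Member by member, at the transition state of the formyl member, N2-C6 and N9-C1 are about equally far along; at the transition state of the nitro member, N2-C6 and N9-C1 are about equally far along. And where on the path does this saddle point lie? The transition state is early in both members.

The charge is the remaining question. C1 carries the changed group, and its charge is the place to look. The charge on C1 at the transition state of the nitro member, -0.13 e, is more positive than that at the transition state of the formyl member, -0.22 e. At C6, the atom with the methyl group, the calculation places a charge of -0.03 e on C6 at the transition state of the formyl member beside a charge of -0.05 e on C6 at the transition state of the nitro member.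

Where does each step end? The reaction energy in electronic energy between the separate, relaxed molecules of the two sides at ωB97M-V/def2-TZVP//B3LYP-D3(BJ)/def2-SVP in the gas phase for the formyl member, -28.9 kcal/mol, and that for the nitro member, -29.0 kcal/mol, are about the same.

And a second pair of barriers? The barrier in electronic energy above the separated molecules at B3LYP-D3(BJ)/def2-SVP in the gas phase for the nitro member, 10.7 kcal/mol, is higher than that for the formyl member, 9.2 kcal/mol.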